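I look at the step as drawn: `CC(C)/[C:2](=[N:1]\C)[N:8]=[N+:4]=[N-:6]>>CC(C)[c:2]1[n:1](C)[n:6][n:4][n:8]1`. The forecaster reasoned that N1 would use its lone pair to attack N6, the end nitrogen of the azide chain. As drawn, from left to right, this step is an azide-tetrazole ring closure.

I read the drawing next. C2 carries an isopropyl group. N1 carries a methyl group. The azide chain is three nitrogens in a row, with N8 on C2 and N6 at the free end. The product is a five-membered ring of one carbon and four nitrogens. One bond forms, N1-N6. None breaks. That much I can commit to from the structures alone. I also keep C2-N8, N1-C2 and N4-N6 in view.

Now the question of the barrier. The forecaster reasoned that the drawn arrangement would place the N1 lone pair on the same side as the azide chain. It thought the azide would only have to swing round and bend toward N1. The forecaster judged that the isopropyl group would leave N1 nucleophilic. It assumed that the methyl group would raise that nucleophilicity a little. The forecaster reasoned that neither group would conjugate with the forming ring. It thought the cost would come mainly from bending the nearly linear azide. It thought the entropy lost in locking the flexible arm would be the other cost. The forecaster inferred a figure for the free energy barrier from those two costs.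

Then the shape of the saddle point. The forecaster expected a strongly stabilised product and a clearly downhill step. The forecaster pictured the N1-N6 gap contracting from its value in the open form, with the azide already bent. It inferred a definite length for that gap. The forecaster concluded that this length would mark a central transition state.

Now I turn to the calculation, one item at a time. Barriers are counted from the minimum at the reactant end of the path; unless something else is named they are given in free energy (low modes after Grimme, 1 atm), in the gas phase, at ωB97M-V/def2-TZVP//B3LYP-D3(BJ)/def2-SVP.

How many stages are there? The path has a single stage. The saddle point carries a single imaginary frequency of 281i cm-1.

How high is the climb? The calculation gives a barrier in free energy (low modes after Grimme, 1 atm) above the minimum at the reactant end of the path at ωB97M-V/def2-TZVP//B3LYP-D3(BJ)/def2-SVP in the gas phase that comes to 13.7 kcal/mol. The blind forecast of 19.0 kcal/mol for the barrier in free energy (low modes after Grimme, 1 atm) above the minimum at the reactant end of the path at ωB97M-V/def2-TZVP//B3LYP-D3(BJ)/def2-SVP in the gas phase lies 5.3 kcal/mol over the calculated value.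

And the far end of the path? There I find a reaction energy of -21.1 kcal/mol in free energy (low modes after Grimme, 1 atm) between the minima at the two ends of the path at ωB97M-V/def2-TZVP//B3LYP-D3(BJ)/def2-SVP in the gas phase.

I take the new bond now. The computed path gives me an N1-N6 distance of 1.35 Å at the product end of the path and an N1-N6 distance of 2.18 Å at the transition state. The forecast of 2.05 Å for N1-N6 is 0.13 Å shorter than the calculated value and counts as a hit.

What about the electrons? The charges are IAO charges and the bond orders are of Wiberg's kind, in the IAO basis, at B3LYP-D3(BJ)/def2-SVP. I set each charge beside its starting value. The optimised structures have N1 with a charge of -0.32 e at the reactant end of the path, then N1 with a charge of -0.25 e at the transition state. Its partner shows N6 with a charge of -0.14 e at the reactant end of the path, then N6 with a charge of -0.08 e at the transition state.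

I go through the bonds one by one. The saddle point has a bond order of 0.33 for N1-N6, a bond order of 1.10 for C2-N8 and a bond order of 1.76 for N1-C2. The azide link N4-N6 stands at a bond order of 2.20 for N4-N6.

How far along is the new bond? N1-N6 has covered 24% of the way to its product bond order. The blind forecast that the transition state would be central does not hold: the saddle point is early.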